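Start with what the drawing shows. The starting material `C[C:3]1(N)[C:1](=O)[CH2:5][CH2:2]1` is a four-membered ring made of C3, C1, C5 and C2. C3 carries a methyl group and an amino group. C1 is the carbonyl carbon of the ring. C5 and C2 are plain methylene carbons, joined to each other. The products are `C[C:3](N)=[CH2:2]` and `O=[C:1]=[CH2:5]`, so the ring has to come apart into two pieces of two ring carbons each.

Two ring bonds are given up. C3-C1 breaks, and C2-C5 breaks. The two ring bonds that remain are kept inside the fragments: C3-C2 rises to a double bond in the amine-bearing alkene, and C5-C1 rises to a double bond in the ketene. All four reacting atoms are the ring atoms themselves.

A forecaster who saw only these structures worked out what one would expect. The forecaster reasoned that the amino group on C3 could support positive character there. It reasoned that the carbonyl oxygen could take up negative character at C1. The forecaster concluded that C3-C1 would be the weak link and would stretch ahead of C2-C5. The forecaster pictured a path through a single transition state whose motion would fall into two stages. It reasoned that the amino group would make the opening stage cheaper, so the barrier should be moderate for a ring splitting of this type. The forecaster thought that the step would cost energy and that much bond breaking should come before the top, so the transition state was expected to be late.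

Now the path itself, from the ring toward the fragments. Two conventions are needed for it. For the energies, unless something else is named, an energy here is an electronic energy at B3LYP-D3(BJ)/def2-SVP in the gas phase, and a barrier is counted from the minimum at the reactant end of the path. For the bonds, by bond order is meant the Wiberg bond order in the IAO basis, by charge the IAO charge.

The place to begin looking is the pair of breaking bonds at the start of the stretch. In the calculation, 2% into the stretch of the path in which the bonds change, the electronic energy at B3LYP-D3(BJ)/def2-SVP in the gas phase stands at 20.0 kcal/mol above the minimum at the reactant end of the path; C3-C1 is 1.54 Å long (bond order 0.89), C2-C5 is 1.83 Å long (0.89).

The next thing to look at is the same pair of bonds close to the top of the energy profile. There, 50% into that stretch the energy stands at 50.5 kcal/mol; C3-C1 is 1.78 Å long (bond order 0.56), C2-C5 is 2.37 Å long (0.36).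

Where does the top sit among the bond changes? On the position of the transition state: the blind forecast that the transition state would be late does not hold: judged by how far the bond changes have come, the transition state is central.

Which of the two breaking bonds goes ahead of the other? On the sequence: the forecast that C3-C1 would change before C2-C5 along the path is one that the numbers lean against: they put C2-C5 ahead, though not by enough on every measure for a firm call.

Does the motion split into separate parts? On the shape of the path: the forecast that the path would run in two stages does not hold: along the path the bonds change in one stage.

How high is the climb? For the splitting of the ring the calculation gives a barrier of 50.5 kcal/mol in electronic energy above the minimum at the reactant end of the path at B3LYP-D3(BJ)/def2-SVP in the gas phase. On the same geometries, the second method gives a barrier of 55.7 kcal/mol in electronic energy above the minimum at the reactant end of the path at ωB97M-V/def2-TZVP//B3LYP-D3(BJ)/def2-SVP in the gas phase. On the height: the blind forecast of 42.0 kcal/mol for the barrier in electronic energy above the minimum at the reactant end of the path at B3LYP-D3(BJ)/def2-SVP in the gas phase came out 8.5 kcal/mol too low.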